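Seeing a four-membered lactone, the forecaster reasoned that heat would open the ring and give two carbonyl fragments. The reactant is `O=C1C[C@H](c2ccc(C(F)(F)F)cc2)O1`, with an aryl ring bearing a trifluoromethyl group on the ring carbon next to the ring oxygen, and the products are `C=C=O` and `O=Cc1ccc(C(F)(F)F)cc1`. With its atoms labelled, the step is `O=[C:4]1[CH2:9][C@H:1](c2ccc(C(F)(F)F)cc2)[O:5]1>>O=[C:4]=[CH2:9].FC(F)(F)c1ccc([CH:1]=[O:5])cc1`: C9-C1 and O5-C4 break, while C9-C4 and C1-O5 each rise to a double bond.

Which of the two breaking bonds should stretch further? The forecaster reasoned that stretching C9-C1 would put negative charge on C9 next to the carbonyl. Positive charge would then sit on C1 beside the ring oxygen and the aryl ring. Stretching O5-C4 would instead put negative charge on oxygen beside a cationic acyl carbon, and the forecaster judged that much worse. C9-C1 should therefore be the longer of the two at the transition state, and O5-C4 should have stretched less.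

How high should the barrier be, and where should the transition state lie? The forecaster reasoned that trading two sigma bonds for two pi bonds would make the step endothermic. The trifluoromethyl group should withhold some of the aryl ring's help at C1, and the forecaster expected a high barrier. The transition state should lean somewhat toward product with the second bond still largely intact. The forecaster concluded that it would be central.

How high is the climb in the calculation? Barriers are counted from the reactant at its lowest located minimum; unless something else is named they are given in enthalpy, in the gas phase, at ωB97X-D/def2-SVP//B3LYP-D3(BJ)/def2-SVP. The step comes with a reaction energy in enthalpy between the separate, relaxed molecules of the two sides at ωB97X-D/def2-SVP//B3LYP-D3(BJ)/def2-SVP in the gas phase that comes to 29.0 kcal/mol. The climb to the transition state comes out as a barrier of 54.8 kcal/mol in enthalpy above the reactant at its lowest located minimum at ωB97X-D/def2-SVP//B3LYP-D3(BJ)/def2-SVP in the gas phase. The blind forecast of 46.0 kcal/mol for the barrier in enthalpy above the reactant at its lowest located minimum at ωB97X-D/def2-SVP//B3LYP-D3(BJ)/def2-SVP in the gas phase was 8.8 kcal/mol too low.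

What does the saddle point look like? The optimised structure has a single imaginary frequency of 359i cm-1, and the path has a single stage.

How far has C9-C1 stretched there? The computed geometries have C9-C1 measuring 1.55 Å at the reactant end of the path and C9-C1 measuring 2.42 Å at the transition state. The forecast of 2.15 Å for C9-C1 was 0.27 Å too short.

And the bond on the oxygen side of the ring? Here the path has O5-C4 measuring 1.37 Å at the reactant end of the path and O5-C4 measuring 1.62 Å at the transition state. Concerning that distance, the forecast of 1.85 Å for O5-C4 was 0.23 Å too long.

How far have the bonds come in electronic terms? Charges are IAO charges and bond orders are Wiberg bond orders in the IAO basis, at B3LYP-D3(BJ)/def2-SVP. The two breaking bonds appear as C9-C1 with a bond order of 0.31 at the transition state and O5-C4 with a bond order of 0.60. The two bonds on their way to double bonds appear as C9-C4 with a bond order of 1.36 and C1-O5 with a bond order of 1.33. C9-C1 has covered 68% of the way to its product bond order, and O5-C4 has covered 43% of the way to its product bond order. On average the two breaking bonds stand at 55% of their change in bond order, and the step has a synchronicity of 0.77 at the transition state.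

Where, then, does the transition state lie on the path? On its position, the blind forecast that the transition state would be central holds: the transition state is central.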